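`[H]/N=[C:9]1\[CH:5]=C[C:2](O)=[C:3]1N`

Let us put the bond changes on the board. C2-C5 forms and C9-C5 breaks. That is the whole list of made and broken bonds, and we read the remainder off the drawings.

The reactant is `[H]/N=[C:9]1\[CH:5]=C[C:2](O)=[C:3]1N`. It is a ring of five carbon atoms. C9 bears the imine nitrogen outside the ring, C3 bears the amino group, C2 bears the hydroxyl group, and C5 is the ring carbon with a hydrogen that stands next to C9. The product is `N=[C:9]=[C:3](N)[C:2]1(O)C=[CH:5]1`. Here C2 and C5 share a ring of three carbon atoms with the one unlabelled ring carbon, C2 still carries its hydroxyl group, and C9 now stands outside that ring in a chain between its nitrogen and C3. In the drawings C3-C9 rises to a double bond and C2-C3 drops to a single bond.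

The reacting atoms C2, C3, C9 and C5 form a ring of four atoms at the transition state, and C5 changes its partner from C9 to C2 within it.

What do we want to know? Do the two bonds to C5 change together or one after the other? Where on the path does the transition state lie? And how high is the barrier?

Two conventions go in the corner of the board. On the bonds, the bond orders are of Wiberg's kind, in the IAO basis. On the energies, barriers are counted from the minimum at the reactant end of the path; unless something else is named they are given in electronic energy, in the gas phase, at B3LYP-D3(BJ)/def2-SVP.

Now we walk from the reactant end and keep our eyes on C5 and its two distances, the one to C9 and the one to C2. In the calculation, at 25% of the stretch of the path in which the bonds change the electronic energy at B3LYP-D3(BJ)/def2-SVP in the gas phase is 50.4 kcal/mol above the minimum at the reactant end of the path, with C2-C5 at 2.22 Å (bond order 0.04), C9-C5 at 2.09 Å (0.71).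

That brings up the question of sequence. By the computed bond orders, along the path C2-C5 lags behind C9-C5.

Next we look for the top. As for its place, the transition state comes at 74% of the stretch of the path in which the bonds change. For the path itself we write down an 87.8 kcal/mol barrier in electronic energy above the minimum at the reactant end of the path at B3LYP-D3(BJ)/def2-SVP in the gas phase. A single-point energy on the same geometries yields an 89.1 kcal/mol barrier in electronic energy above the minimum at the reactant end of the path at ωB97M-V/def2-TZVP//B3LYP-D3(BJ)/def2-SVP in the gas phase.

What remains is the product end. There we look at the small ring and ask where C5 stands relative to C2 and to C9, and where the energy stands. Our walk closes at the point where at 99% of the stretch of the path in which the bonds change the electronic energy at B3LYP-D3(BJ)/def2-SVP in the gas phase is 75.0 kcal/mol above the minimum at the reactant end of the path, with C2-C5 at 1.58 Å (bond order 0.87), C9-C5 at 2.74 Å (0.03).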